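I start with what the forecaster could see. It had the structures, the list of bonds that change, the level and the medium. It had no number from the calculation. I put myself in that position and go forward.

The reactant is `CC#CCCC`, with labels `C[C:2]#[C:7][CH2:6][CH2:1][CH3:9]`. The products are `[CH2:9]=[CH2:1]` and `[CH2:6]=[C:7]=[CH:2]C`. I trace the atoms. H9 sits on C9, the end of the chain. C9 is joined to C1, C1 to C6, C6 to C7, and C7 carries the triple bond to C2. Counting H9, C9, C1, C6, C7 and C2 gives a ring of six atoms. I write down the changes. C2-H9 forms. C9-H9 breaks. C1-C6 breaks. C9-C1 rises to a double bond. C6-C7 rises to a double bond. The triple bond C7-C2 drops to a double bond. That is the whole step as drawn.

Now the forecast. The forecaster reasoned that two sigma bonds would be traded for pi bonds, so that the fragmentation should cost a good deal of energy. It thought that the cumulated product would add to that cost. The forecaster argued that H9 would leave an unactivated methyl group, which it thought would give no support to the character developing at C9. It reasoned that the accepting carbon would have to bend its in-plane pi orbital toward the hydrogen. The forecaster judged that the methyl group on C2 would help only marginally. On all this it expected a high barrier.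

For the geometry, the forecaster pictured a hydrogen transfer that would be fairly symmetric within the ring. It expected the hydrogen to lie close to midway between C9 and C2, with the two distances almost equal. The forecaster assumed that the carbon framework would be only partly reorganised at that point. It concluded that the transition state would be central.

Now the calculation. I take the geometry before anything else. The saddle point shows lengths of 1.29 Å for C2-H9 and 1.48 Å for C9-H9 and 2.13 Å for C1-C6 at the transition state. For reference, the calculation gives a C9-H9 distance of 1.10 Å at the reactant end of the path and a C1-C6 distance of 1.54 Å. On the two bonds to the hydrogen, C9-H9 at the transition state, 1.48 Å, is longer than C2-H9, 1.29 Å.

How far has each bond gone? I need a convention here: by bond order is meant the Wiberg bond order in the IAO basis, by charge the IAO charge. The calculation then says that C2-H9 has made 57% of its change in bond order at the transition state, that C9-H9 has made 60% of its change in bond order, and that C1-C6 has made 55% of its change in bond order. As an average, the three forming and breaking bonds have made 57% of their change in bond order on average. On the course of the step, the path has a single stage.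

Now the energy, and again a convention comes with it: energies are given in electronic energy at B3LYP-D3(BJ)/def2-SVP in the gas phase, unless something else is named, and a barrier is counted from the minimum at the reactant end of the path. The calculation gives a barrier of 56.9 kcal/mol in electronic energy above the minimum at the reactant end of the path at B3LYP-D3(BJ)/def2-SVP in the gas phase. Across the step it gives a reaction energy of 27.8 kcal/mol in electronic energy between the minima at the two ends of the path at B3LYP-D3(BJ)/def2-SVP in the gas phase.

I go through the guesses one at a time. On the height of the climb: the blind forecast of 58.0 kcal/mol for the barrier in electronic energy above the minimum at the reactant end of the path at B3LYP-D3(BJ)/def2-SVP in the gas phase came out 1.1 kcal/mol too high, which counts as a hit. On the new bond to hydrogen: the blind forecast of 1.40 Å for C2-H9 at the transition state came out 0.11 Å too long, which counts as a hit. On the old bond to hydrogen: the forecast of 1.38 Å for C9-H9 came out 0.10 Å too short, which counts as a hit. On the place of the saddle point: the blind forecast that the transition state would be central holds: the saddle point is central.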